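How many barriers does one saddle point have, and what does each number mean?

Start with what has to change in `C[C:6]#[CH:3].COC(=O)C[S:2][OH:9]>>COC(=O)C[S@@:2]([C:6](C)=[CH2:3])=[O:9]`: C3-H9 and C6-S2 form, and O9-H9 breaks. S2 carries the hydroxyl group at the outset. The alkyne offers C3, its end carbon, and C6, which bears the methyl group. H9 travels from O9 to C3, S2 takes on C6, and O9 remains on S2 as the sulfoxide oxygen.

The step drawn here, read from left to right, is a syn addition of a sulfenic acid to an alkyne over five centres, giving the vinyl sulfoxide.

Three questions are now open. How high does this saddle point stand above the two separated molecules? Does that height depend on the kind of energy we count? Does it depend on the level of theory or on the medium?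

We need a convention before any number: unless the sentence names something else, read every energy as electronic energy at ωB97M-V/def2-TZVP on geometries from B3LYP-D3(BJ)/def2-SVP in the gas phase and every barrier as measured from the separated molecules. Bare electronic energy is our starting place, and the calculation gives a 15.6 kcal/mol barrier at ωB97M-V/def2-TZVP//B3LYP-D3(BJ)/def2-SVP in the gas phase, in electronic energy, above the separated molecules. With zero-point energy included, the climb comes out as a 14.0 kcal/mol barrier at ωB97M-V/def2-TZVP//B3LYP-D3(BJ)/def2-SVP in the gas phase, in electronic energy with zero-point energy, above the separated molecules. Enthalpy brings us to a 13.3 kcal/mol barrier at ωB97M-V/def2-TZVP//B3LYP-D3(BJ)/def2-SVP in the gas phase, in enthalpy, above the separated molecules.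

The next quantity needs a definition. The free energy of activation is the free energy of the saddle point, with its reaction coordinate left out, minus that of the reactants in their standard state, at a stated temperature.

For this step, the saddle point stands at a 25.9 kcal/mol barrier at ωB97M-V/def2-TZVP//B3LYP-D3(BJ)/def2-SVP in the gas phase, in free energy (harmonic, 1 atm), above the separated molecules. With the low modes treated after Grimme, the figure is a 26.0 kcal/mol barrier at ωB97M-V/def2-TZVP//B3LYP-D3(BJ)/def2-SVP in the gas phase, in free energy (low modes after Grimme, 1 atm), above the separated molecules. Changing the standard state brings a 24.0 kcal/mol barrier at ωB97M-V/def2-TZVP//B3LYP-D3(BJ)/def2-SVP in the gas phase, in free energy (harmonic, 1 M), above the separated molecules, and with the Grimme treatment, a 24.1 kcal/mol barrier at ωB97M-V/def2-TZVP//B3LYP-D3(BJ)/def2-SVP in the gas phase, in free energy (low modes after Grimme, 1 M), above the separated molecules.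

Now let us keep the geometries and vary the level of theory.

One set of structures, the saddle point and the minima on both sides as optimised at B3LYP-D3(BJ)/def2-SVP, gives a barrier in electronic energy above the separated molecules in the gas phase of 8.8 kcal/mol at B3LYP-D3(BJ)/def2-SVP, 16.0 kcal/mol at B3LYP/6-31G(d), 10.2 kcal/mol at B3LYP-D3(BJ)/def2-TZVP and 15.6 kcal/mol at ωB97M-V/def2-TZVP. Set against B3LYP-D3(BJ)/def2-SVP, B3LYP-D3(BJ)/def2-TZVP//B3LYP-D3(BJ)/def2-SVP raises the barrier, counted from the separated molecules, by 1.4 kcal/mol; both barriers are in electronic energy in the gas phase. Set against B3LYP-D3(BJ)/def2-SVP, B3LYP/6-31G(d)//B3LYP-D3(BJ)/def2-SVP raises the barrier, counted from the separated molecules, by 7.2 kcal/mol; both barriers are in electronic energy in the gas phase.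

Two solvents, each under two continuum models, remain to be considered. For the first solvent, the barrier, counted from the separated molecules, rises by 1.9 kcal/mol on the way from the gas phase into a conductor-like polarizable continuum model of acetonitrile, at B3LYP-D3(BJ)/def2-SVP, in electronic energy; likewise, the barrier, counted from the separated molecules, rises by 2.4 kcal/mol on the way from the gas phase into the SMD (solvation model based on density) continuum model of acetonitrile, at B3LYP-D3(BJ)/def2-SVP, in electronic energy. For the second solvent, the barrier, counted from the separated molecules, rises by 1.1 kcal/mol on the way from the gas phase into a conductor-like polarizable continuum model of toluene, at B3LYP-D3(BJ)/def2-SVP, in electronic energy; likewise, the barrier, counted from the separated molecules, rises by 1.6 kcal/mol on the way from the gas phase into the SMD (solvation model based on density) continuum model of toluene, at B3LYP-D3(BJ)/def2-SVP, in electronic energy.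

Where does the step lead? It shows a -15.2 kcal/mol reaction energy at B3LYP-D3(BJ)/def2-SVP in the gas phase, in electronic energy, between the minima at the two ends of the path. It also shows a -21.1 kcal/mol reaction energy at ωB97M-V/def2-TZVP//B3LYP-D3(BJ)/def2-SVP in the gas phase, in electronic energy, between the minima at the two ends of the path.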